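The bonds to make in `c1cc(-c2c(Cl)cc3[nH]nc(c3c2)NC(=O)OC[CH:5]=[CH2:6])ccc1.C1CCC(CC1)[C:1]#[N+:9][O-:8]>>[C:1]1(C2CCCCC2)=[N:9][O:8][C@@H:5]([CH2:6]1)COC(=O)Nc1n[nH]c2cc(c(-c3ccccc3)cc12)Cl` are C6-C1 and C5-O8. The drawing shows a cycloaddition of a nitrile oxide to a terminal alkene. No bond breaks as drawn: C6-C5 turns into a single bond, and C1-N9 moves from triple to double. The substrate brings C5 and C6. C6 is the terminal methylene end, and C5 carries a methylene linked through oxygen to a carbonyl group, whose nitrogen sits on the fused ring system with its chlorine and phenyl group. The cyclohexyl nitrile oxide brings C1, which bears the cyclohexyl ring, and O8, which is bonded to N9. The product holds one new five-membered ring, with its nitrogen and oxygen side by side. Both energies and geometries rest on OrbMol v2, a neural network potential. The potential mimics ωB97M-V/def2-TZVPD. A small network taught on similar steps at the potential's target DFT level corrected geometries and energies alike.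

How long are the two new bonds at the saddle point? The optimised structure shows a C6-C1 length of 2.14 Å and C5-O8 at 2.28 Å in the transition state. For comparison, the computation gives a C6-C1 distance of 1.51 Å at the path's end and C5-O8 measuring 1.44 Å at the end of the path.

Here, charges and Wiberg bond orders were computed with GFN2-xTB. Which of the two new bonds has come further at the saddle point? The computed values are C6-C1 with a bond order of 0.28 at the saddle and C5-O8 with a bond order of 0.20. And what of the bonds that are there in the reactants? That same structure has C6-C5 with a bond order of 1.68 at the saddle point, C1-N9 with a bond order of 2.10 and N9-O8 with a bond order of 1.37.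

Which partner gives up electrons to the other? The substrate has given up electron density at the transition state, and the cyclohexyl nitrile oxide has taken up electron density at the transition state.

Now for the energy: how high is the barrier, and what does the whole step give back? The measure is gas-phase electronic energy, from the partners' complex. The computation yields an activation barrier of 17.4 kcal/mol. For the whole step, it has a -42.6 kcal/mol reaction energy from start to end of the path. The start is one located arrangement of the partners, in one conformer, which need not be the lowest.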